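In the open chain `N=[C:1]=[N:7]/[CH:3]=[CH:8]/N` the carbon C1 stands between two nitrogen atoms and is drawn with a double bond to each: on one side a terminal imine nitrogen that carries a hydrogen, on the other N7. N7 is joined by a single bond to C3, C3 by a double bond to C8, and C8 bears an amino group. C3 and C8 each carry one hydrogen. The chain C1, N7, C3, C8 thus has its two ends free, and the product `[H]/N=[C:1]1\[N:7]=[CH:3][CH:8]1N` joins them. C8-C1 forms. C3-C8 drops to a single bond, C3-N7 rises to a double bond, and N7-C1 drops to a single bond. The terminal imine group on C1 and the amino group on C8 keep their drawn bonds and end as substituents on neighbouring ring atoms of the product. At the saddle point the reacting atoms form a ring of four atoms.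

The saddle point and the minima on both sides of it were optimised at B3LYP-D3(BJ)/def2-SVP in the gas phase, and each further level enters as a single point on those geometries. On the convention of the energies, unless something else is named, an energy here is an electronic energy at B3LYP-D3(BJ)/def2-SVP in the gas phase, and a barrier is counted from the minimum at the reactant end of the path. Two questions are open. How high is the climb from the open chain to the saddle point of the ring closure? How does that number move when the same geometries are evaluated at another level?

The shifts come before the barriers, and the two levels that share a basis set with each other are taken at the start. Set against B3LYP-D3(BJ)/def2-SVP, B3LYP/def2-SVP//B3LYP-D3(BJ)/def2-SVP moves the barrier, counted from the minimum at the reactant end of the path, by 0.5 kcal/mol, which counts as about the same, both in electronic energy in the gas phase. The remaining level changes both its density functional and its basis set. Set against B3LYP-D3(BJ)/def2-SVP, ωB97M-V/def2-TZVP//B3LYP-D3(BJ)/def2-SVP lowers the barrier, counted from the minimum at the reactant end of the path, by 4.4 kcal/mol, both in electronic energy in the gas phase.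

The barriers themselves take the same order of levels. For the geometry's own level the calculation gives a barrier of 42.5 kcal/mol in electronic energy above the minimum at the reactant end of the path at B3LYP-D3(BJ)/def2-SVP in the gas phase. The single point that keeps the basis set gives a barrier of 43.0 kcal/mol in electronic energy above the minimum at the reactant end of the path at B3LYP/def2-SVP//B3LYP-D3(BJ)/def2-SVP in the gas phase. For the remaining single point the calculation gives a barrier of 38.1 kcal/mol in electronic energy above the minimum at the reactant end of the path at ωB97M-V/def2-TZVP//B3LYP-D3(BJ)/def2-SVP in the gas phase.

What does the closed ring cost relative to the open chain? The calculation gives a reaction energy of 18.9 kcal/mol in electronic energy between the minima at the two ends of the path at B3LYP-D3(BJ)/def2-SVP in the gas phase. Next comes a reaction energy of 19.4 kcal/mol in electronic energy between the minima at the two ends of the path at B3LYP/def2-SVP//B3LYP-D3(BJ)/def2-SVP in the gas phase. The third value is a reaction energy of 10.0 kcal/mol in electronic energy between the minima at the two ends of the path at ωB97M-V/def2-TZVP//B3LYP-D3(BJ)/def2-SVP in the gas phase.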